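Bonds to make and break in `O/[CH:4]=[CH:1]/O.C=[C:6](C)[CH:5]=O>>C=[C:6](C)[C@@H:4](O)[C@H:1](O)[CH:5]=O`: C6-C4 forms, C5-C1 forms, C6-C5 breaks, and C1-C4 drops to a single bond. The steps of its class are taken from two public data sets and computed anew: those in which the same pattern of bonds between the same elements forms, breaks and changes in order.

Now the two molecules, so I can find all this again. The molecule carrying C1 and C4 is ethenediol: two carbons joined by a double bond, each with one hydroxyl and one hydrogen, the two hydroxyls drawn trans across that bond. The other molecule is methacrolein. C6 is its substituted alkene carbon and bears a methylene end through a double bond, a methyl group, and C5. C5 is the aldehyde carbon, with its oxygen and its hydrogen. The bond that breaks is therefore a carbon-carbon single bond between an alkene carbon and an aldehyde carbon, and the double bond that gets used up is the one in the diol. Note what stays out of it: the methylene double bond at C6 and the carbon-oxygen double bond at C5 stand unchanged on both sides of the arrow. No hydrogen changes its atom, and each hydroxyl stays on its carbon. Two molecules give one, with every atom kept. Neither reactant has a ring as drawn, and the product has none either: it is an open chain. At the saddle point C1, C4, C5 and C6 form a ring of four atoms. In the product, the new bonds C6-C4 and C5-C1 place C4 and C1 between C6 and C5. C4 now bears the isopropenyl group through C6, plus a hydroxyl and a hydrogen; C1 bears the aldehyde group through C5, plus a hydroxyl and a hydrogen. Both are drawn as stereocentres with a specified configuration.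

Counted from the separated molecules: electronic energies, gas phase, geometries from B3LYP-D3(BJ)/def2-SVP throughout. 51.4 kcal/mol at B3LYP/def2-SVP, 44.5 kcal/mol at B3LYP-D3(BJ)/def2-SVP: this step's barrier moves by -6.9 kcal/mol between the two. The class's own record, 189 steps computed alike: a median move of -7.1 kcal/mol, eight of ten from -8.6 kcal/mol to -5.6 kcal/mol: this step lies inside that span. The barrier at B3LYP/def2-SVP with the class's median added came within 1.5 kcal/mol of the barrier at B3LYP-D3(BJ)/def2-SVP in eight of ten or more of these steps: allow for as much on a next step of the class. For this step too the sum came within the allowance: 44.3 kcal/mol, 0.2 kcal/mol from its barrier at B3LYP-D3(BJ)/def2-SVP; without the median added the miss is 6.9 kcal/mol; this step is one of the 189 steps counted.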